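Let us start with what the drawing puts on the board: `N#C[C:5]1=[CH:7]C[CH:2]=[CH:3]1.C[C:8](C1CC1)=[S:9]>>C[C@:8]1(C2CC2)[C@H:7]2C[C@H:2]([CH:3]=[C:5]2C#N)[S:9]1`. In the five-membered ring on the left, the cyano group stands on C5, and C5 is double-bonded to C7, one end of the diene. The other end is C2, which bears a hydrogen, and C3 links it to C5. A methylene group joins C2 and C7 on the far side of the ring. On the partner, C8 bears a methyl group and a cyclopropyl group, and it is double-bonded to S9.

As drawn, from left to right, this step is a hetero-Diels-Alder reaction of a diene with a thiocarbonyl compound.

Two bonds form, C7-C8 and C2-S9. C7-C5, C3-C2 and C8-S9 each drop to a single bond, and C5-C3 rises to a double bond. A new six-membered ring closes through C7, C8, S9, C2, C3 and C5, and the cyano group stays on C5.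

The saddle point and the minima on both sides were optimised at B3LYP-D3(BJ)/def2-SVP. At that saddle point the reacting atoms form a ring of six atoms, and its shape is exo, with cyclopropyl as the reference group. How high does it stand? What does the whole step release? And what happens to those numbers when we keep these structures and change the level?

Here the level is B3LYP-D3(BJ)/def2-SVP in the gas phase, energies are told in electronic energy and a barrier is measured from the separated molecules, save where something else is named. On the geometry's own level, the calculation gives a barrier of 5.6 kcal/mol above the separated molecules, in electronic energy at B3LYP-D3(BJ)/def2-SVP in the gas phase. For the step as a whole we have a reaction energy that comes to -23.7 kcal/mol between the separate, relaxed molecules of the two sides, in electronic energy at B3LYP-D3(BJ)/def2-SVP in the gas phase.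

Now we take the single points in turn, and B3LYP/6-31G(d) comes first. The saddle point now stands at a barrier of 18.6 kcal/mol above the separated molecules, in electronic energy at B3LYP/6-31G(d)//B3LYP-D3(BJ)/def2-SVP in the gas phase. For the whole step we write down a reaction energy that comes to -10.7 kcal/mol between the separate, relaxed molecules of the two sides, in electronic energy at B3LYP/6-31G(d)//B3LYP-D3(BJ)/def2-SVP in the gas phase. With B3LYP-D3(BJ)/def2-SVP as the reference, B3LYP/6-31G(d)//B3LYP-D3(BJ)/def2-SVP gives a barrier, counted from the separated molecules, that is 13.0 kcal/mol higher, in electronic energy in the gas phase.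

We turn next to M06-2X/def2-TZVP. Here the saddle point comes out with a barrier of 11.3 kcal/mol above the separated molecules, in electronic energy at M06-2X/def2-TZVP//B3LYP-D3(BJ)/def2-SVP in the gas phase. The two ends of the step are separated by a reaction energy that comes to -23.3 kcal/mol between the separate, relaxed molecules of the two sides, in electronic energy at M06-2X/def2-TZVP//B3LYP-D3(BJ)/def2-SVP in the gas phase. With B3LYP-D3(BJ)/def2-SVP as the reference, M06-2X/def2-TZVP//B3LYP-D3(BJ)/def2-SVP gives a barrier, counted from the separated molecules, that is 5.7 kcal/mol higher, in electronic energy in the gas phase.

Two levels remain, and their names belong side by side on the board. We begin with ωB97M-V/def2-TZVP, which yields a barrier of 11.5 kcal/mol above the separated molecules, in electronic energy at ωB97M-V/def2-TZVP//B3LYP-D3(BJ)/def2-SVP in the gas phase. Beside it we note a reaction energy that comes to -26.1 kcal/mol between the separate, relaxed molecules of the two sides, in electronic energy at ωB97M-V/def2-TZVP//B3LYP-D3(BJ)/def2-SVP in the gas phase. With B3LYP-D3(BJ)/def2-SVP as the reference, ωB97M-V/def2-TZVP//B3LYP-D3(BJ)/def2-SVP gives a barrier, counted from the separated molecules, that is 5.9 kcal/mol higher, in electronic energy in the gas phase.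

That leaves ωB97X-D/6-311+G(d,p), where the calculation arrives at a barrier of 12.6 kcal/mol above the separated molecules, in electronic energy at ωB97X-D/6-311+G(d,p)//B3LYP-D3(BJ)/def2-SVP in the gas phase. For the whole step this gives a reaction energy that comes to -24.5 kcal/mol between the separate, relaxed molecules of the two sides, in electronic energy at ωB97X-D/6-311+G(d,p)//B3LYP-D3(BJ)/def2-SVP in the gas phase. With B3LYP-D3(BJ)/def2-SVP as the reference, ωB97X-D/6-311+G(d,p)//B3LYP-D3(BJ)/def2-SVP gives a barrier, counted from the separated molecules, that is 7.0 kcal/mol higher, in electronic energy in the gas phase.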